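Exam question: follow the step `C[C:8](=O)[O:3][N-:4][C:6](=[O:1])[C:2]1(c2ccc(F)cc2)CC1>>C[C:8](=O)[O-:3].Fc1ccc([C:2]2([N:4]=[C:6]=[O:1])CC2)cc1` from its reactant end to its product end, and state where the transition state lies, how high the barrier stands and in what sequence the bonds change.

Three bonds are at stake: C2-N4 forms, C2-C6 breaks and N4-O3 breaks. The step drawn here, read from left to right, is a Lossen rearrangement of an O-acyl hydroxamate anion to an isocyanate and a carboxylate ion.

Read the reactant from its anionic centre. N4 carries the negative charge and has two neighbours, the carbonyl carbon C6 and the oxygen O3. O3 is in turn bonded to C8, the carbonyl carbon of the acetyl group. C6 holds a double bond to O1 and a single bond to C2. C2 is a quaternary ring carbon: it bears the fluorophenyl group, C6 and two methylene carbons. The three-membered ring is drawn intact on both sides of the arrow.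

On the right, two species stand in place of the one anion. C2 now carries N4 in place of C6, and it keeps the fluorophenyl group and the ring. C6-N4 rises to a double bond, and C6 is still drawn with its double bond to O1, which makes up the isocyanate group. O3 has gone with C8 as the carboxylate, and the negative charge is drawn on O3.

The drawing leaves open how far each bond has come at any point of the path. For the numbers that now enter, two conventions apply. Unless the sentence names something else, read every energy as electronic energy at B3LYP-D3(BJ)/ma-def2-SVP (with p functions on hydrogen) in a conductor-like polarizable continuum model of water and every barrier as measured from the minimum at the reactant end of the path; the geometries were optimised in that medium too. Also, the bond orders are of Wiberg's kind, in the IAO basis.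

Now look at N4-O3 and at the two bonds on C2. 26% of the way along the stretch of the path in which the bonds change, the electronic energy at B3LYP-D3(BJ)/ma-def2-SVP (with p functions on hydrogen) in a conductor-like polarizable continuum model of water lies 22.7 kcal/mol above the minimum at the reactant end of the path; C2-N4 measures 2.14 Å (bond order 0.16), C2-C6 measures 1.62 Å (0.74), N4-O3 measures 1.99 Å (0.47).

Where does the transition state lie? The transition state is reached at 38% of the stretch of the path in which the bonds change.

How high is that saddle point? The calculation gives a barrier of 25.4 kcal/mol at B3LYP-D3(BJ)/ma-def2-SVP (with p functions on hydrogen) in a conductor-like polarizable continuum model of water, in electronic energy, above the minimum at the reactant end of the path. Beside it stands a barrier of 28.9 kcal/mol at ωB97M-V/def2-TZVP//B3LYP-D3(BJ)/ma-def2-SVP (with p functions on hydrogen) in a conductor-like polarizable continuum model of water, in electronic energy, above the minimum at the reactant end of the path.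

How far have the three bonds come there? Early or late is judged here by the bond orders: on average the three forming and breaking bonds have come 46% of their way at the transition state (early under 40%, late over 60%), which makes it central; the place on the way, in per cent of the stretch, is a second measure.

Do the bonds change together or one after the other? Along the path N4-O3 changes before C2-N4, and along the path N4-O3 changes before C2-C6. Along the path the bonds change in one stage.

Then turn again to C2-N4, C2-C6 and N4-O3. 49% of the way along the stretch of the path in which the bonds change, the electronic energy at B3LYP-D3(BJ)/ma-def2-SVP (with p functions on hydrogen) in a conductor-like polarizable continuum model of water lies 22.0 kcal/mol above the minimum at the reactant end of the path; C2-N4 measures 1.90 Å (bond order 0.46), C2-C6 measures 1.78 Å (0.41), N4-O3 measures 2.30 Å (0.10). From the point at 49% of that stretch the energy has 56.3 kcal/mol yet to fall to the minimum at the product end of the path. The step as a whole comes with a -34.3 kcal/mol reaction energy at B3LYP-D3(BJ)/ma-def2-SVP (with p functions on hydrogen) in a conductor-like polarizable continuum model of water, in electronic energy, between the minima at the two ends of the path.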